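The bonds to be made and broken carry their atom labels in the step `C[Si](C)(C)[c:5]1[cH:2][cH:4]oc(=O)[cH:9]1.FC(F)[C:1]#[CH:3]>>C[Si](C)(C)[C:5]1=[CH:2][C@H:4]2OC(=O)[C@@H:9]1[CH:3]=[C:1]2C(F)F`. The step drawn here, read from left to right, is a Diels-Alder reaction of a 2-pyrone with an alkyne. Two bonds form, C9-C3 and C4-C1, and each joins a carbon of the alkyne to a carbon of the pyrone ring. No pair of atoms bonded on the left is parted on the right. The left side holds two molecules. The pyrone `C[Si](C)(C)[c:5]1[cH:2][cH:4]oc(=O)[cH:9]1` is a six-membered ring of five carbons and one oxygen, with a carbonyl group beside the ring oxygen and a trimethylsilyl group on C5. The alkyne `[CH:3]#[C:1]C(F)F` is terminal: C3 bears a hydrogen and C1 bears a difluoromethyl group. The right side holds one molecule, the bridged bicyclic lactone `C[Si](C)(C)[C:5]1=[CH:2][C@H:4]2OC(=O)[C@@H:9]1[CH:3]=[C:1]2C(F)F`. The ring carbons C9 and C4 each bear one hydrogen; C9 stands beside the carbonyl carbon and C4 beside the ring oxygen. The substituted alkyne carbon C1 is bonded to C4, and the hydrogen-bearing alkyne carbon C3 is bonded to C9. In the former pyrone ring, C9-C5 drops to a single bond, C2-C4 drops to a single bond, and C5-C2 rises to a double bond. C3-C1 drops from a triple to a double bond. C4 and C9 are the bridgeheads of the product, each with four single bonds and each drawn with a defined configuration. Three bridges of two atoms each join them: the ester group, C5 with C2, and C3 with C1. In this class two molecules become one; everything here is at B3LYP-D3(BJ)/def2-SVP in the gas phase, the geometries and harmonic frequencies too; the two reaction energies told here are taken between the separate, relaxed molecules of the two sides, as the product side's energy less the reactant side's; each species counts as an ideal gas at 1 atm, 298.15 K. The correction of this step is +18.1 kcal/mol: its reaction energy is -45.7 kcal/mol in electronic energy and -27.6 kcal/mol in free energy. +14.9 kcal/mol is the entropy term by itself: two freely moving molecules have become one, which trades translation and rotation for vibration; beside the entropy term stands +3.2 kcal/mol of zero-point energy and thermal enthalpy. Whatever the class, over 22,021 computed steps in which two molecules become one, the largest with 28 non-hydrogen atoms, the corrections centre on a median of +18.1 kcal/mol, with four in five between +16.1 kcal/mol and +19.7 kcal/mol; for a step whose class is not counted, that gives: electronic reaction energy plus 18.1 kcal/mol, margin 2.0 kcal/mol. That margin comes from the classes counted, most of them cycloadditions, and does not hold for every class: many steps that join two molecules add only about 15 kcal/mol. Set apart as this class, 389 counted steps show a median correction of +18.1 kcal/mol, with +16.6 kcal/mol to +18.9 kcal/mol for four in five; the step told here stands inside that range. The reaction energy in free energy of a further step of this class is estimated by its electronic reaction energy plus 18.1 kcal/mol, the margin being 1.5 kcal/mol (how far that range reaches from its median); both margins are on the correction between the two kinds of energy, neither on the level's own error. On this step the rule by the count of molecules gives -27.6 kcal/mol, which is the computed value to the tenth. With the class's median, -45.7 kcal/mol plus 18.1 kcal/mol, the estimate for this step, -27.6 kcal/mol, meets the computed value to the tenth; the two estimates are equally close.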